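`CC(C)/[CH:9]=[S+:4]/[O-:3].C[C:2](C1CC1)=[CH2:8]>>CC(C)[C@@H:9]1[S:4][O:3][CH2:8][C@@:2]1(C)C1CC1`

`CC(C)/[CH:9]=[S+:4]/[O-:3].CCO[C:2](C)=[CH2:8]>>CCO[C@@:2]1(C)[C@H:9](C(C)C)[S:4][O:3][CH2:8]1`

Each of the two reactions drawn here, read from left to right, is a 1,3-dipolar cycloaddition of a sulfine (a thiocarbonyl oxide) to an alkene.

Same in both: the sulfine partner. C9 carries an isopropyl group and one hydrogen and is double-bonded to S4; S4 bears the formal plus charge and is bonded to O3, which bears the formal minus charge. Also shared is the core of the alkene: a methylene end, C8, double-bonded to C2, with a methyl group on C2.

In both reactions two bonds form, C9-C2 and O3-C8, joining the two ends of the sulfine's three-atom unit to the two alkene carbons. No bond is drawn as breaking. C9-S4 drops to a single bond, and C2-C8 drops to a single bond.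

The one changed group is on C2, an atom that gains a bond. The cyclopropyl member has a cyclopropyl group there, attached through one carbon of its three-membered ring; the ethoxy member has an ethoxy group, attached through its oxygen.

Each product has a five-membered ring running S4, O3, C8, C2, C9, with no formal charges. C9 keeps its isopropyl group, and C2 keeps its methyl group and the changed group.

The numbers compared are barriers at B3LYP-D3(BJ)/def2-SVP in the gas phase; both members' barriers are counted from the separated molecules; both kinds of energy rest on the geometries computed at B3LYP-D3(BJ)/def2-SVP, and the harmonic frequencies are computed there too; a gap is called only where it is larger than 1.0 kcal/mol; a free energy here means 298.15 K and an ideal gas at 1 atm for every molecule; two freely moving molecules have become one body at the saddle point, which trades translation and rotation for vibration, and the free energy counts this trade where the electronic energy does not.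

The cyclopropyl member comes to a barrier of 11.8 kcal/mol in electronic energy, the ethoxy member to one of 16.8 kcal/mol, a gap of 5.0 kcal/mol with the cyclopropyl member as the lower.

In free energy the barrier is 27.0 kcal/mol for the cyclopropyl member and 31.5 kcal/mol for the ethoxy member; the gap is 4.5 kcal/mol, and the lower barrier is the cyclopropyl member's.

With the change of the kind of energy the cyclopropyl member's barrier moves by +15.2 kcal/mol and the ethoxy member's by +14.7 kcal/mol: the gap (the ethoxy member's barrier less the cyclopropyl member's) goes from +5.0 kcal/mol to +4.5 kcal/mol and so moves by 0.5 kcal/mol.

Across 436 counted pairs of 356 reactions in this class, a barrier's move has a median size of 14.8 kcal/mol, a gap's move one of 0.4 kcal/mol, and eight of ten gaps move by no more than 0.8 kcal/mol; 297 of the pairs have a gap that is called in electronic energy: in free energy the order is kept in 245 of these, turned round in none and too close to call in 52; the count takes in this pair too.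

As for a further pair of this class, carry the gap over from electronic energy to free energy unchanged and allow 0.8 kcal/mol, which covers eight cases of ten; a single barrier is another matter: its median move, 14.8 kcal/mol, is at least twice the gap's, 0.4 kcal/mol; these numbers leave aside how near the harmonic treatment comes to the truth.

Here the gap moves by 0.5 kcal/mol, which is within the allowance of 0.8 kcal/mol; the order of the two holds, with the cyclopropyl member the lower in electronic energy as in free energy.

How often such an estimate holds was counted on some computed cases of the class; for further cases it may hold less often.

The def2-SVP basis is too small for the bonds of oxidised sulfur. B3LYP-D3(BJ)/def2-SVP puts the electronic barriers too low: on the same geometries ωB97M-V/def2-TZVP gives 23.5 kcal/mol for the cyclopropyl member and 29.5 kcal/mol for the ethoxy member.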